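As drawn in `O=[C:8]1[CH2:4]/[C:2](=C\OC(F)(F)F)[O:6]1>>O=[C:8]=[O:6].FC(F)(F)OC=[C:2]=[CH2:4]`, C8 bears a carbonyl oxygen, C4 is a methylene carbon with two hydrogens, and C2 bears a double bond to a carbon outside the ring, which holds one hydrogen and the trifluoromethoxy group. The step drawn here, read from left to right, is a loss of carbon dioxide from a 4-alkylidene beta-lactone to an allene.

What is the reactant, atom by atom? It is a beta-lactone whose ring has four atoms: C8, C4, C2 and O6. C8 is the carbonyl carbon of the lactone, joined to C4 and to O6. O6 is the ring oxygen, and it links C8 to C2. C4 stands between C8 and C2. C2 is the ring carbon that carries the alkylidene group, and it is bonded to C4, to O6 and to the carbon outside the ring.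

Which bonds of the ring are cut? C4-C8 breaks, and O6-C2 breaks. These two bonds share no atom. Cutting both leaves two pairs of ring atoms: C8 with O6, and C2 with C4.

What becomes of each pair? C8-O6 rises to a double bond. C8 still holds its carbonyl oxygen, and it ends with two double bonds to oxygen, as the carbon dioxide `O=C=O`. C4-C2 rises to a double bond. C2 still holds its double bond to the carbon outside the ring, and it ends with a double bond on each side, in the middle of the allene `C=C=COC(F)(F)F`.

What do the two ends of the allene carry? C4 stays a methylene end with its two hydrogens. The other end is the carbon with one hydrogen and the trifluoromethoxy group. The oxygen of that group is joined to this carbon and to the trifluoromethyl carbon, which holds three fluorines. This oxygen stands two bonds from C2 in the reactant and again in the allene.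

How many molecules leave the step? The step starts from one molecule and ends with two, and every atom of the reactant stands in one of them.

How far a bond has come means the share that it has made of its change in Wiberg bond order between the path's two ends; energies are electronic, at B3LYP-D3(BJ)/def2-SVP, in the gas phase, counted from the minimum at the reactant end of the path. This step's barrier is 51.4 kcal/mol and its reaction energy -3.9 kcal/mol. The saddle point has C4-C8 at 1.87 Å (bond order 0.47) and O6-C2 at 2.05 Å (bond order 0.24).

The 39 steps of its class, computed alike, have a median of 61% for how far the two breaking bonds have come at the saddle point, and eight of ten lie between 60% and 63%; here it is 63% on the mean: this step lies at the upper edge of that span, within a point of its end. Up to a reaction energy of -3.5 kcal/mol, their median, these steps make up the more downhill half, with saddle points at a median of 62%; the other half at 61%: within a point of each other: in this class the two halves do not part; this step is of the more downhill half. Over 159 classes computed alike the classes' saddle points lie at a median of 26% in the most downhill third of the classes, by their median reaction energies (-108.0 kcal/mol to -34.6 kcal/mol), of 39% in the middle third and of 51% in the third at the uphill end (-9.5 kcal/mol to +38.3 kcal/mol); this step's class, at -3.5 kcal/mol, stands in the last third; for related steps textbooks know this direction, the more downhill the earlier the saddle point, as the Hammond postulate.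

In 0 of every 100 steps of this step's class the bond that stands in C4-C8's place is further along at the saddle point than the one in O6-C2's, in 97 the other way round; in 3 the two are level or no call can be made; in this step O6-C2 is the further along. Eight of ten or more of the steps of this step's class keep within 2 points of its median; allow for as much on a next step of the class.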